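`O=[C:3]=[CH:8]Cl.CC(C)[CH:7]=[O:1]>>CC(C)[C@@H:7]1[C@@H:8](Cl)[C:3](=O)[O:1]1`

`O=[C:3]=[CH:8]Cl.C1CC1[CH:7]=[O:1]>>O=[C:3]1[C@@H:8](Cl)[C@H:7](C2CC2)[O:1]1`

Read from left to right, both reactions drawn here are of one class: each is a [2+2] cycloaddition of a ketene with a carbonyl compound to a beta-lactone.

What stays the same in this pair is the ketene partner, chloroketene, in which the central carbon C3 bears the ketene oxygen and is double-bonded to C8, and C8 bears chlorine and hydrogen. The second partner in each case is an aldehyde, with its carbonyl carbon C7 double-bonded to O1. In both reactions C8-C7 forms and C3-O1 forms, while C8-C3 drops to a single bond and C7-O1 drops to a single bond; no bond is drawn as breaking. The one group that is changed sits directly on C7, an atom that gains a bond: an isopropyl group in the isopropyl member and a cyclopropyl group in the cyclopropyl member. Each product is a beta-lactone, a four-membered ring of three carbons and one oxygen, with a carbonyl group, a chlorine substituent and the changed group on its three ring carbons.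

A gap is called only where it is larger than 1.0 kcal/mol; the barriers are given in electronic energy, in the gas phase; for either member a barrier is the height above the separated molecules; one set of geometries, from B3LYP-D3(BJ)/def2-SVP, serves both levels.

At B3LYP/def2-SVP one finds a barrier of 17.1 kcal/mol for the isopropyl member and of 15.6 kcal/mol for the cyclopropyl member, a gap of 1.5 kcal/mol with the cyclopropyl member as the lower.

For the isopropyl member the barrier at B3LYP-D3(BJ)/def2-SVP is 12.5 kcal/mol, for the cyclopropyl member it is 11.5 kcal/mol: 1.0 kcal/mol apart, and so too close to call.

The change from B3LYP/def2-SVP to B3LYP-D3(BJ)/def2-SVP moves the isopropyl member's barrier by -4.6 kcal/mol and the cyclopropyl member's by -4.1 kcal/mol; taken as the cyclopropyl member's barrier less the isopropyl member's, the gap is -1.5 kcal/mol at B3LYP/def2-SVP and -1.0 kcal/mol at B3LYP-D3(BJ)/def2-SVP, a move of 0.5 kcal/mol.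

Over 461 counted pairs, made of 357 reactions of this class, the same change of level moves a barrier by 5.6 kcal/mol in the median and a pair's gap by 0.7 kcal/mol, sizes without sign; eight of ten gaps move by 1.4 kcal/mol or less; of the 356 pairs whose gap is called at B3LYP/def2-SVP, the order at B3LYP-D3(BJ)/def2-SVP is the same in 318, the reverse in 1 and too close to call in 37; this pair is one of those counted.

When a further pair of the class is taken up, carry the gap over from B3LYP/def2-SVP to B3LYP-D3(BJ)/def2-SVP unchanged and allow 1.4 kcal/mol, which covers eight cases of ten; a single barrier is another matter: its median move, 5.6 kcal/mol, is at least twice the gap's, 0.7 kcal/mol; how true either level is lies outside these numbers.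

This pair's own move of the gap, 0.5 kcal/mol, lies within the 1.4 kcal/mol that covers eight cases of ten; the pair's order, called at B3LYP/def2-SVP, comes too close to call at B3LYP-D3(BJ)/def2-SVP.

How often such an estimate holds was counted on some computed cases of the class; for further cases it may hold less often.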